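`[H]/N=[C:4](/[C:2](O)=[O:7])[C:5](N)=O`

The four atoms C2, C4, C5 and O7 form the ring in which the bonds change at the saddle point of this step. In the reactant `[H]/N=[C:4](/[C:2](O)=[O:7])[C:5](N)=O`, the imine carbon C4 carries two carbonyl carbons: C2 of the carboxylic acid group, with its carbonyl oxygen O7, and C5 of the amide group. In the product `N=[C:4]=[C:2](O)[O:7][C:5](N)=O`, C5 is bonded to O7 and C4 is doubly bonded to C2. Reading the two structures side by side, C5-O7 forms and C5-C4 breaks, so the amide group passes from carbon to oxygen. In the same step, C2-C4 rises to a double bond and C2-O7 drops to a single bond.

The saddle point and the minima on both sides were optimised at B3LYP-D3(BJ)/def2-SVP in the gas phase. Three other levels enter as single points on those geometries: B3LYP/def2-SVP, M06-2X/def2-TZVP and ωB97M-V/def2-TZVP. How high is the barrier to this migration at each level? What reaction energy does each level give? And how far does each barrier stand from the barrier at the geometry's own level?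

Unless something else is named, an energy here is an electronic energy at B3LYP-D3(BJ)/def2-SVP in the gas phase, and a barrier is counted from the minimum at the reactant end of the path. For this migration, the calculation finds a barrier in electronic energy above the minimum at the reactant end of the path at B3LYP-D3(BJ)/def2-SVP in the gas phase that comes to 81.5 kcal/mol. The single point with the same basis set brings a barrier in electronic energy above the minimum at the reactant end of the path at B3LYP/def2-SVP//B3LYP-D3(BJ)/def2-SVP in the gas phase that comes to 81.1 kcal/mol. With the second basis set, the step has a barrier in electronic energy above the minimum at the reactant end of the path at M06-2X/def2-TZVP//B3LYP-D3(BJ)/def2-SVP in the gas phase that comes to 83.2 kcal/mol. The last of the levels gives a barrier in electronic energy above the minimum at the reactant end of the path at ωB97M-V/def2-TZVP//B3LYP-D3(BJ)/def2-SVP in the gas phase that comes to 82.2 kcal/mol.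

Now the product end of the path. The optimised structures are separated by a 45.4 kcal/mol reaction energy in electronic energy between the minima at the two ends of the path at B3LYP-D3(BJ)/def2-SVP in the gas phase. The first single point yields a 43.9 kcal/mol reaction energy in electronic energy between the minima at the two ends of the path at B3LYP/def2-SVP//B3LYP-D3(BJ)/def2-SVP in the gas phase. Next comes a 40.7 kcal/mol reaction energy in electronic energy between the minima at the two ends of the path at M06-2X/def2-TZVP//B3LYP-D3(BJ)/def2-SVP in the gas phase. The step closes with a 43.8 kcal/mol reaction energy in electronic energy between the minima at the two ends of the path at ωB97M-V/def2-TZVP//B3LYP-D3(BJ)/def2-SVP in the gas phase.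

The shifts remain, each taken against the geometry's own level. Dispersion enters as a term of its own, and at B3LYP-D3(BJ)/def2-SVP, in electronic energy, the D3(BJ) dispersion term moves the barrier, counted from the minimum at the reactant end of the path, by 0.4 kcal/mol, which counts as about the same. For the third level, in electronic energy in the gas phase, the change from B3LYP-D3(BJ)/def2-SVP to M06-2X/def2-TZVP//B3LYP-D3(BJ)/def2-SVP raises the barrier, counted from the minimum at the reactant end of the path, by 1.7 kcal/mol. For the fourth, in electronic energy in the gas phase, the change from B3LYP-D3(BJ)/def2-SVP to ωB97M-V/def2-TZVP//B3LYP-D3(BJ)/def2-SVP moves the barrier, counted from the minimum at the reactant end of the path, by 0.7 kcal/mol, which counts as about the same.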